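`CC[C:8]#[N+:5][O-:4].C/[CH:1]=[N:9]/c1ccccc1`

Which numbers can be quoted as the barrier of this one step, and what does each of them count?

C8 carries an ethyl group and is triple-bonded to N5, which bears the positive formal charge and is joined to O4, which bears the negative one. In the partner, C1 carries a methyl group and one hydrogen and is double-bonded to N9, which carries a phenyl group. The reaction as drawn is `CC[C:8]#[N+:5][O-:4].C/[CH:1]=[N:9]/c1ccccc1>>CC[C:8]1=[N:5][O:4][C@@H:1](C)[N:9]1c1ccccc1`. As drawn, from left to right, this step is a 1,3-dipolar cycloaddition of a nitrile oxide to an imine. Two bonds form, C8-N9 and O4-C1, and these close a ring of five atoms: C8, N5, O4, C1 and N9. N9-C1 drops to a single bond, and C8-N5 drops from a triple to a double bond. How high is the saddle point between these two ends? How does its height depend on the kind of energy and on the starting point of the count? Where does the step lead?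

Unless the sentence names something else, read every energy as electronic energy at ωB97M-V/def2-TZVP on geometries from B3LYP-D3(BJ)/def2-SVP in the gas phase and every barrier as measured from the separated molecules. The computed starting figure is an 8.1 kcal/mol barrier at ωB97M-V/def2-TZVP//B3LYP-D3(BJ)/def2-SVP in the gas phase, in electronic energy, above the separated molecules. The next kind of energy brings a 9.2 kcal/mol barrier at ωB97M-V/def2-TZVP//B3LYP-D3(BJ)/def2-SVP in the gas phase, in electronic energy with zero-point energy, above the separated molecules. Next comes an 8.6 kcal/mol barrier at ωB97M-V/def2-TZVP//B3LYP-D3(BJ)/def2-SVP in the gas phase, in enthalpy, above the separated molecules. The calculation then arrives at a 22.4 kcal/mol barrier at ωB97M-V/def2-TZVP//B3LYP-D3(BJ)/def2-SVP in the gas phase, in free energy (harmonic, 1 atm), above the separated molecules.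

The treatment of low modes after Grimme gives each vibration an entropy between that of a harmonic oscillator and that of a free rotor, nearer the rotor the softer the vibration, while zero-point energy and enthalpy stay harmonic. With that treatment the figure is a 23.2 kcal/mol barrier at ωB97M-V/def2-TZVP//B3LYP-D3(BJ)/def2-SVP in the gas phase, in free energy (low modes after Grimme, 1 atm), above the separated molecules. The standard state is the last item on the way, and with it the harmonic treatment stands at a 20.5 kcal/mol barrier at ωB97M-V/def2-TZVP//B3LYP-D3(BJ)/def2-SVP in the gas phase, in free energy (harmonic, 1 M), above the separated molecules. The treatment after Grimme stands at a 21.3 kcal/mol barrier at ωB97M-V/def2-TZVP//B3LYP-D3(BJ)/def2-SVP in the gas phase, in free energy (low modes after Grimme, 1 M), above the separated molecules.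

From where is the barrier counted? The two molecules can also first come together as a complex, and that minimum is a second zero. Counted from the complex of the two partners the barrier in electronic energy at B3LYP-D3(BJ)/def2-SVP in the gas phase is 11.8 kcal/mol higher than counted from the separated molecules. The depth of the complex is no sharp number here: in a double-zeta basis close partners borrow each other's basis functions, and that lowers both the complex and the transition state by a few kcal/mol against the separated molecules.

The climb comes out as a 17.9 kcal/mol barrier at ωB97M-V/def2-TZVP//B3LYP-D3(BJ)/def2-SVP in the gas phase, in electronic energy, above the complex of the two partners. Beside it stands a 16.8 kcal/mol barrier at ωB97M-V/def2-TZVP//B3LYP-D3(BJ)/def2-SVP in the gas phase, in enthalpy, above the complex of the two partners. The same climb appears as a 19.4 kcal/mol barrier at ωB97M-V/def2-TZVP//B3LYP-D3(BJ)/def2-SVP in the gas phase, in free energy (harmonic, 1 M), above the complex of the two partners. With the low modes treated as described, it appears as a 19.1 kcal/mol barrier at ωB97M-V/def2-TZVP//B3LYP-D3(BJ)/def2-SVP in the gas phase, in free energy (low modes after Grimme, 1 M), above the complex of the two partners.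

Where does the step lead? The step has a reaction energy of -34.6 kcal/mol at ωB97M-V/def2-TZVP//B3LYP-D3(BJ)/def2-SVP in the gas phase, in electronic energy, between the minima at the two ends of the path. The calculation also finds a reaction energy of -28.3 kcal/mol at B3LYP-D3(BJ)/def2-SVP in the gas phase, in electronic energy, between the minima at the two ends of the path.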